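A: The drawn reaction is `c1(cc(C[CH:2]=[CH2:6])cc(c1O)-c1c(ccc(CC=C)c1)O)CN1C[C@H](CC1)O.C1CC([C:4]#[N+:5][O-:8])CCC1>>c1(CC=C)ccc(c(-c2c(O)c(cc(c2)C[C@@H:2]2[CH2:6][C:4](=[N:5][O:8]2)C2CCCCC2)CN2C[C@@H](O)CC2)c1)O`.

B: What do the structures show on each side?

A: On the left stands the substrate, two linked benzene rings, each bearing a hydroxyl group and an allyl arm. The second ring also carries a hydroxypyrrolidine group on a methylene link. In the labelled arm, C2 is doubly bonded to the terminal carbon C6, and C2 carries the methylene group that joins it to the ring. In the cyclohexyl nitrile oxide, C4 bears the cyclohexyl ring and is bonded to N5, and N5 is bonded to O8.

B: And what changes?

A: C6-C4 forms and C2-O8 forms, so a new ring closes through C2, C6, C4, N5 and O8. In the product C2-C6 is a single bond, C4-N5 a double bond and N5-O8 a single bond. The other allyl arm is drawn unchanged.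

A: This is a cycloaddition of a nitrile oxide to a terminal alkene.

B: What did the blind forecast make of this?

A: The forecaster was given the drawings, the bonds that change, the method and the questions, and no number. The forecaster reasoned that C4 and the terminal carbon C6 would overlap well, so C6-C4 should be the more advanced bond at the transition state.

B: And C2-O8?

A: The forecaster expected that bond to remain longer, partly because of the substituent on C2 and partly because oxygen would hold its electrons more tightly.

B: What height did it expect for the barrier?

A: The forecaster judged that bending the nitrile oxide would be the main energetic cost. It reasoned that attraction between the partners in the reactants would add to the height, because a flexible, polar substrate might bind the nitrile oxide more favourably there than in the approach geometry.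

B: Now the calculation. What stands behind its energies?

A: Both geometries and energies were taken from OrbMol v2, which is a neural network potential. The potential approximates ωB97M-V/def2-TZVPD. A small network trained on related steps at the potential's target DFT level corrected geometries and energies alike. Gas-phase electronic energy is meant, measured from the complex of both partners.

B: How high is the barrier?

A: The computation finds a barrier of 19.7 kcal/mol. The blind guess of 14.0 kcal/mol for the barrier lies 5.7 kcal/mol under the calculated value. The start is one located arrangement of the partners, in one conformer, which need not be the lowest.

B: How do the two sides of the step compare?

A: The step carries a -40.5 kcal/mol reaction energy from start to end of the path.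

B: What do the bonds look like at the saddle point?

A: GFN2-xTB gave charges and Wiberg bond orders. The two new bonds appear as C6-C4 with a bond order of 0.28 in the transition structure and C2-O8 with a bond order of 0.20. The bonds of the reacting partners appear as C2-C6 with a bond order of 1.67, C4-N5 with a bond order of 2.10 and N5-O8 with a bond order of 1.35.

B: Where does the charge go?

A: The substrate has given up electron density at the transition state, and the cyclohexyl nitrile oxide has taken up electron density at the transition state.

B: What lengths do the new bonds have in the product?

A: The optimised product has C6-C4 measuring 1.51 Å at the product end and C2-O8 measuring 1.45 Å at the end of the path.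

B: And at the transition state?

A: The transition state has C6-C4 at 2.18 Å in the transition state. The guess of 2.25 Å for C6-C4 is 0.07 Å longer than the calculated value.

B: The carbon-oxygen bond?

A: Next comes C2-O8 measuring 2.24 Å in the transition structure. The forecast of 2.40 Å for C2-O8 is 0.16 Å longer than the calculated value.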